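How far does the barrier of this step differ from one level of theory to the next?

Let us start with the ring of six reacting atoms at the saddle point, which is endo, in this reaction: `C[C:3](=[CH2:8])[C:5](F)=[CH2:6].Fc1cc(F)cc([CH:2]=[O:7])c1>>C[C:3]1=[C:5](F)[CH2:6][O:7][C@@H:2](c2cc(F)cc(F)c2)[CH2:8]1`. Go round that ring and you meet C8, C3, C5 and C6 of the diene `[CH2:8]=[C:3](C)[C:5](=[CH2:6])F`, then O7 and C2 of the heterodienophile `[O:7]=[CH:2]c1cc(F)cc(F)c1`. C3 bears a methyl group, C5 bears a fluorine atom, and C2 bears the benzene ring with its two fluorine atoms.

The step drawn here, read from left to right, is a hetero-Diels-Alder reaction of a diene with a heterodienophile.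

Two bonds form: C8-C2 and C6-O7. C2-O7 drops to a single bond. C8-C3 drops to a single bond, C5-C6 drops to a single bond, and C3-C5 rises to a double bond. The drawn product `CC1=C(F)CO[C@@H](c2cc(F)cc(F)c2)C1` is a six-membered ring with one oxygen atom in it.

The saddle point and the minima on both sides were optimised at B3LYP-D3(BJ)/def2-SVP, and every other level here is a single point on those structures. How high is the barrier to these changes? What does the dispersion term do to it, what does a change of basis set do, and what do levels with other functionals and another basis set do?

The level is B3LYP-D3(BJ)/def2-SVP in the gas phase, the energies are given in electronic energy and a barrier is counted from the separated molecules, unless something else is named. Begin with the dispersion term: at B3LYP-D3(BJ)/def2-SVP, in electronic energy, the D3(BJ) dispersion term lowers the barrier, counted from the separated molecules, by 10.2 kcal/mol. Now the basis set: in electronic energy in the gas phase, the change from B3LYP-D3(BJ)/def2-SVP to B3LYP-D3(BJ)/6-31G(d)//B3LYP-D3(BJ)/def2-SVP moves the barrier, counted from the separated molecules, by 0.6 kcal/mol: the two values count as about the same. Turning to a level with another functional and another basis set, in electronic energy in the gas phase, the change from B3LYP-D3(BJ)/def2-SVP to ωB97M-V/def2-TZVP//B3LYP-D3(BJ)/def2-SVP raises the barrier, counted from the separated molecules, by 5.5 kcal/mol. The remaining level has yet another functional: in electronic energy in the gas phase, the change from B3LYP-D3(BJ)/def2-SVP to ωB97X-D/def2-TZVP//B3LYP-D3(BJ)/def2-SVP raises the barrier, counted from the separated molecules, by 6.6 kcal/mol.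

Now the barriers themselves, in the same order of levels. Keeping the structures of the saddle point and of the minima on both sides as B3LYP-D3(BJ)/def2-SVP gave them, the barrier in electronic energy above the separated molecules in the gas phase is 19.7 kcal/mol at B3LYP-D3(BJ)/def2-SVP, 29.9 kcal/mol at B3LYP/def2-SVP, 19.1 kcal/mol at B3LYP-D3(BJ)/6-31G(d), 25.2 kcal/mol at ωB97M-V/def2-TZVP and 26.3 kcal/mol at ωB97X-D/def2-TZVP.

And the energy of the whole step, from the separate molecules to the product? For the optimised structures the calculation gives a reaction energy of -23.4 kcal/mol at B3LYP-D3(BJ)/def2-SVP in the gas phase, in electronic energy, between the separate, relaxed molecules of the two sides. Next in the same order comes a reaction energy of -17.3 kcal/mol at B3LYP/def2-SVP//B3LYP-D3(BJ)/def2-SVP in the gas phase, in electronic energy, between the separate, relaxed molecules of the two sides. With the other basis set there stands a reaction energy of -22.9 kcal/mol at B3LYP-D3(BJ)/6-31G(d)//B3LYP-D3(BJ)/def2-SVP in the gas phase, in electronic energy, between the separate, relaxed molecules of the two sides. The two remaining levels close the list, one with a reaction energy of -24.8 kcal/mol at ωB97M-V/def2-TZVP//B3LYP-D3(BJ)/def2-SVP in the gas phase, in electronic energy, between the separate, relaxed molecules of the two sides and the other with a reaction energy of -23.7 kcal/mol at ωB97X-D/def2-TZVP//B3LYP-D3(BJ)/def2-SVP in the gas phase, in electronic energy, between the separate, relaxed molecules of the two sides.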